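How high is the barrier of this step, and which of its numbers should I quote?

Start with the drawing: `COC(=O)[C:9](C)=[N+:7]=[N-:4].CC(=O)OCC[C:5]#[CH:3]>>COC(=O)[C@:9]1(C)[N:7]=[N:4][CH:3]=[C:5]1CCOC(C)=O`. C9, the diazo carbon, carries a methyl group and a methyl ester group, and it is bonded to N7, with N4 at the end of the chain. C5 is the internal alkyne carbon and carries the acetoxyethyl chain, while C3 is the terminal alkyne carbon and carries only its hydrogen. Two bonds form, C9-C5 and N4-C3, and they close a ring of five atoms. C9-N7 drops to a single bond, and C5-C3 drops to a double bond.

As drawn, from left to right, this step is a 1,3-dipolar cycloaddition of a diazo compound to an alkyne.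

What could be guessed from these structures alone? The forecaster mistakenly reasoned that the ester group would make the diazo carbon electrophilic, though that carbon remains the nucleophilic end of the dipole. On that premise, it expected C9 to pair best with the unsubstituted carbon C3. The forecaster therefore judged C5 to be the poorer electronic match for C9. It expected the chain on C5 to press against the groups on C9 as the new bond shortened. The forecaster reasoned that the ester would also lose part of its conjugation as C9 pyramidalized. It concluded that these costs would raise the barrier.

For the overall energy change, the forecaster reasoned that trading two pi bonds for two new single bonds should be strongly exothermic. It expected the azo ring and its quaternary carbon to give part of that back. It thought the lost ester conjugation would cost something too.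

Now we need one convention: unless something else is named, an energy here is an electronic energy at ωB97M-V/def2-TZVP on geometries from B3LYP-D3(BJ)/def2-SVP in the gas phase and a barrier is counted from the separated molecules. The bare climb comes to a barrier of 17.5 kcal/mol at ωB97M-V/def2-TZVP//B3LYP-D3(BJ)/def2-SVP in the gas phase, in electronic energy, above the separated molecules. The blind forecast of 26.0 kcal/mol for the barrier in electronic energy above the separated molecules at ωB97M-V/def2-TZVP//B3LYP-D3(BJ)/def2-SVP in the gas phase lies 8.5 kcal/mol over the calculated value.

Let us go through the kinds of energy one at a time. Zero-point energy brings us to a barrier of 18.8 kcal/mol at ωB97M-V/def2-TZVP//B3LYP-D3(BJ)/def2-SVP in the gas phase, in electronic energy with zero-point energy, above the separated molecules. Enthalpy is the next stop, with a barrier of 18.1 kcal/mol at ωB97M-V/def2-TZVP//B3LYP-D3(BJ)/def2-SVP in the gas phase, in enthalpy, above the separated molecules.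

The free energy of activation is the gap in free energy between the saddle point and the separated molecules, the quantity that enters the rate constant in transition state theory. The calculation assigns it a barrier of 33.2 kcal/mol at ωB97M-V/def2-TZVP//B3LYP-D3(BJ)/def2-SVP in the gas phase, in free energy (harmonic, 1 atm), above the separated molecules. At B3LYP-D3(BJ)/def2-SVP in the gas phase, free energy (harmonic, 1 atm) in place of electronic energy raises the barrier, counted from the separated molecules, by 15.7 kcal/mol. The treatment of the low modes comes next, giving a barrier of 33.7 kcal/mol at ωB97M-V/def2-TZVP//B3LYP-D3(BJ)/def2-SVP in the gas phase, in free energy (low modes after Grimme, 1 atm), above the separated molecules. A change of standard state gives a barrier of 31.3 kcal/mol at ωB97M-V/def2-TZVP//B3LYP-D3(BJ)/def2-SVP in the gas phase, in free energy (harmonic, 1 M), above the separated molecules. The same change, with the low modes treated as before, gives a barrier of 31.8 kcal/mol at ωB97M-V/def2-TZVP//B3LYP-D3(BJ)/def2-SVP in the gas phase, in free energy (low modes after Grimme, 1 M), above the separated molecules.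

So where does the step lead? The path closes with a -42.6 kcal/mol reaction energy at ωB97M-V/def2-TZVP//B3LYP-D3(BJ)/def2-SVP in the gas phase, in electronic energy, between the minima at the two ends of the path. The geometry method gives a -37.5 kcal/mol reaction energy at B3LYP-D3(BJ)/def2-SVP in the gas phase, in electronic energy, between the minima at the two ends of the path. The step delivers a -51.5 kcal/mol reaction energy at ωB97M-V/def2-TZVP//B3LYP-D3(BJ)/def2-SVP in the gas phase, in electronic energy, between the separate, relaxed molecules of the two sides. The blind forecast of -34.0 kcal/mol for the reaction energy in electronic energy between the separate, relaxed molecules of the two sides at ωB97M-V/def2-TZVP//B3LYP-D3(BJ)/def2-SVP in the gas phase lies 17.5 kcal/mol over the calculated value.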